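The bonds to be made and broken carry their atom labels in the drawn reaction, `CC(C(C)C)=[C:5]=[O:2].CO[C:3](C)=[C:7]=O>>CO[C@:3]1(C)/[C:5](=C(\C)C(C)C)[O:2][C:7]1=O`. The step drawn here, read from left to right, is a [2+2] cycloaddition of two ketenes to a 4-alkylidene beta-lactone (the diketene type). The bonds new on the product side are C3-C5 and C7-O2. No pair of atoms bonded on the reactant side comes apart. C3-C7 drops to a single bond, and C5-O2 drops to a single bond; on the reactant side each is a double bond of a ketene. The molecule that supplies C5 and O2 is `CC(=[C:5]=[O:2])C(C)C`, a ketene whose terminal carbon bears a methyl group and an isopropyl group, with C5 as its central carbon and O2 as its oxygen. The other molecule, `CO[C:3](C)=[C:7]=O`, is a ketene with C7 as its central carbon and C3 as its terminal carbon, and C3 bears a methoxy group and a methyl group. C3-C5 links a terminal carbon to a central carbon, and C7-O2 links a central carbon to an oxygen. The product, `CO[C@@:3]1(C)[C:7](=O)[O:2]/[C:5]1=C(/C)C(C)C`, holds a four-membered ring of three carbon atoms and one oxygen atom. In it C7 is the lactone carbonyl carbon, O2 is the ring oxygen, and C5 carries the exocyclic double bond, drawn with a defined geometry. C3, with its methoxy and methyl groups, is a ring carbon with four different substituents, drawn in one configuration. The class is one in which two molecules become one; both reaction energies are differences between the separate, relaxed molecules of the two sides, product side less reactant side; the level is B3LYP-D3(BJ)/def2-SVP in the gas phase, for geometries and harmonic frequencies too; free energies are for ideal gases at 298.15 K, each species at 1 atm. This step has an electronic reaction energy of -43.1 kcal/mol; in free energy it stands at -25.1 kcal/mol: a correction of +18.0 kcal/mol. By itself the entropy term is +15.2 kcal/mol: of two molecules' translation and rotation only one molecule's is left in the product; the remaining +2.8 kcal/mol of the correction comes from zero-point energy and thermal enthalpy. Over 22,021 computed steps of every class in which two molecules become one (up to 28 non-hydrogen atoms), around a median of +18.1 kcal/mol, four in five of the corrections lie from +16.1 kcal/mol to +19.7 kcal/mol; where no class is known, add 18.1 kcal/mol to the electronic reaction energy and keep a margin of 2.0 kcal/mol. The margin is too narrow for some kinds of joining, though, whose correction is only about 15 kcal/mol. In this class by itself 134 steps are counted: a median correction of +17.4 kcal/mol, with four in five from +16.9 kcal/mol to +18.1 kcal/mol; this step's own correction lies inside that range. The finer rule puts the reaction energy in free energy of a further step of the class at its electronic reaction energy plus 17.4 kcal/mol, margin 0.7 kcal/mol, that range's farthest reach from its median; both margins are on the correction between the two kinds of energy, neither on the level's own error. This step by the coarser rule: -25.0 kcal/mol, against -25.1 kcal/mol from the calculation, a gap of 0.1 kcal/mol, inside that rule's margin of 2.0 kcal/mol. With the class known, -43.1 kcal/mol plus 17.4 kcal/mol comes to -25.7 kcal/mol, which leaves 0.6 kcal/mol to the computed -25.1 kcal/mol, inside the class's margin of 0.7 kcal/mol; on this step the rule by the count of molecules is the closer of the two.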